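`C/[N+:10]([CH2-:5])=[CH:4]/[C:2](C)=O.COC[C:6]#[C:1]C>>COC[C:6]1=[C:1](C)[C@H:4]([C:2](C)=O)[N:10](C)[CH2:5]1`

`C/[N+:10]([CH2-:5])=[CH:4]/[C:2](C)=[O:3].C[C:1]#[C:6]CO>>C[N:10]1[CH2:5][C:6](CO)=[C:1](C)[C@H:4]1[C:2](C)=[O:3]`

The two reactions drawn here belong to one class: read from left to right, each is a 1,3-dipolar cycloaddition of an azomethine ylide to an alkyne.

One change between the two: the group on C6 is methoxymethyl in the methoxymethyl member and hydroxymethyl in the hydroxymethyl member, so the oxygen of that group carries a methyl in the first and a hydrogen in the second. Everything else is the same. The ylide is shared by both reactions: N10 carries a methyl and the formal plus charge, C5 is the methylene end with the formal minus charge, and C4 is the other end, a carbon with one hydrogen, double-bonded to N10 and carrying the acetyl group through C2. The alkyne partner has the C1-C6 triple bond, with a methyl on C1. Two bonds form, C4-C1 and C5-C6, and no bond breaks as drawn. C1-C6 ends up as a double bond, and the carbon-nitrogen double bond of the ylide ends up single. Note for later: the changed group sits directly on a reacting atom. That atom is C6, one end of the new C5-C6 bond. Each product is a neutral five-membered ring with one nitrogen, which carries a methyl, and one ring double bond.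

All barriers here are electronic energies in the gas phase; at 1.0 kcal/mol or less a gap counts as too close to call; either member's barrier starts from the separated molecules; the energies at both levels rest on the geometries optimised at B3LYP-D3(BJ)/def2-SVP.

For the methoxymethyl member the barrier at B3LYP/def2-SVP is 13.3 kcal/mol, for the hydroxymethyl member it is 12.2 kcal/mol; the gap is 1.1 kcal/mol, and the lower barrier is the hydroxymethyl member's.

At B3LYP-D3(BJ)/def2-SVP the calculation gives 3.2 kcal/mol for the methoxymethyl member and 2.2 kcal/mol for the hydroxymethyl member, a gap of 1.0 kcal/mol: too close to call.

Going from B3LYP/def2-SVP to B3LYP-D3(BJ)/def2-SVP, the barrier of the methoxymethyl member moves by -10.1 kcal/mol, that of the hydroxymethyl member by -10.0 kcal/mol; the gap between the two, counted as the hydroxymethyl member's barrier less the methoxymethyl member's, changes from -1.1 kcal/mol to -1.0 kcal/mol, by 0.1 kcal/mol.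

Among 32 counted pairs that 41 reactions of the class form, a gap moves by 0.4 kcal/mol in the median where a barrier moves by 8.4 kcal/mol (sizes alone), and by 1.1 kcal/mol or less in eight pairs of ten; the order that is called at B3LYP/def2-SVP, in 21 pairs, stands at B3LYP-D3(BJ)/def2-SVP in 16, is turned round in none and is too close to call in 5; this pair is one of those counted.

As for a further pair of this class, the gap at B3LYP-D3(BJ)/def2-SVP is usually found within 1.1 kcal/mol of the gap at B3LYP/def2-SVP; the barriers themselves move at least twice as far: 8.4 kcal/mol in the median against 0.4 kcal/mol; these numbers are on the change of level alone, not on how true either level is.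

Worked on this pair: a move of 0.1 kcal/mol, within the allowance of 1.1 kcal/mol; the order of the two is called at B3LYP/def2-SVP and too close to call at B3LYP-D3(BJ)/def2-SVP.

How often such an estimate holds was counted on some computed cases of the class; for further cases it may hold less often.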